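Start with the drawing. In `[BH3-:9][NH3+:5]` boron and nitrogen are bonded to each other, each with three hydrogens: B9 carries the formal negative charge, N5 the formal positive one. H9 is one of the hydrogens on B9, and H5 is one of those on N5. In `CC(=O)OC[C:8](=[O:6])C(F)(F)F` the carbonyl carbon C8 carries O6 and two neighbours: a trifluoromethyl group on one side, and on the other a methylene group that leads through an oxygen to an acetyl group. The reacting carbon has fluorines one atom away and an ester group close by.

The reaction as drawn is `[BH3-:9][NH3+:5].CC(=O)OC[C:8](C(F)(F)F)=[O:6]>>[BH2:9][NH2:5].CC(=O)OC[C@H:8](C(F)(F)F)[OH:6]`. As drawn, from left to right, this step is a transfer of two hydrogens from an amine borane to a carbonyl group. Reading the two sides against each other, two bonds break, B9-H9 and H5-N5, and two form, H9-C8 and H5-O6. C8-O6 drops to a single bond. On the right-hand side B9 and N5 have lost their formal charges, and C8 carries four different groups. Both hydrogens leave neighbouring atoms and arrive on neighbouring atoms.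

Now to the path. By bond order is meant the Wiberg bond order in the IAO basis. The level is B3LYP-D3(BJ)/def2-SVP in the gas phase and the energies are given in electronic energy, unless something else is named; a barrier is counted from the complex of the two partners. Watch H5 and H9 and the atoms they go to: in the calculation, the point at 2% of the stretch of the path in which the bonds change has an electronic energy at B3LYP-D3(BJ)/def2-SVP in the gas phase of 1.5 kcal/mol above the complex of the two partners, with 1.91 Å for H5-O6 (bond order 0.05), 1.99 Å for H9-C8 (0.08), 1.03 Å for H5-N5 (0.85), 1.24 Å for B9-H9 (0.86).

Where does the transition state lie? 44% of the stretch of the path in which the bonds change lies before the transition state. How much of the bond change has happened there? The four forming and breaking bonds have made 36% of their change in bond order at the transition state, on average: by that measure (under 40% early, over 60% late) it is early; where it lies on the way, in per cent of the stretch, is another measure. The climb to that saddle comes out as a 4.7 kcal/mol barrier above the complex of the two partners, in electronic energy at B3LYP-D3(BJ)/def2-SVP in the gas phase. Beside it stands a 7.2 kcal/mol barrier above the complex of the two partners, in electronic energy at ωB97M-V/def2-TZVP//B3LYP-D3(BJ)/def2-SVP in the gas phase.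

Do H5-N5 and H5-O6 change together or one after the other? Along the path H5-O6 and H5-N5 change together. And how does that pair stand at the saddle? H5-N5 and H5-O6 are about equally far along at the transition state. H9 sits on B9 at the start, and B9 is bonded to N5. How do the bonds at H9 compare with the pair at H5? At the transition state, H5-O6 is less advanced than H9-C8, and at the transition state, H5-N5 is less advanced than B9-H9. The path has a single stage.

On the other side of the transition state, the atoms to watch are again H5 and H9: the point at 74% of the stretch of the path in which the bonds change has an electronic energy at B3LYP-D3(BJ)/def2-SVP in the gas phase of 9.7 kcal/mol below the complex of the two partners, with 0.99 Å for H5-O6 (bond order 0.72), 1.11 Å for H9-C8 (0.80), 1.66 Å for H5-N5 (0.15), 1.68 Å for B9-H9 (0.12). The point at 74% of that stretch is not the path's end: its energy stands 15.4 kcal/mol above the minimum at the product end of the path. For the whole step, the calculation gives a -25.1 kcal/mol reaction energy between the minima at the two ends of the path, in electronic energy at B3LYP-D3(BJ)/def2-SVP in the gas phase.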